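How high is the barrier for `COC[C:1](COC)=[S+:5][O-:8].C[C:7]#[CH:6]>>COC[C:1]1(COC)[S:5][O:8][CH:6]=[C:7]1C`, and what does its transition state look like?

The first thought of a forecaster seeing only these structures was that O8 would be the nucleophilic end of the dipole and C1 the electrophilic end. Let us look at what is drawn before following that thought any further. The step drawn here, read from left to right, is a 1,3-dipolar cycloaddition of a sulfine (a thiocarbonyl oxide) to an alkyne. Partner A is `COC[C:1](COC)=[S+:5][O-:8]`, which bears C1, S5 and O8, and partner B is `[CH:6]#[C:7]C`, which bears C6 and C7. In partner A, S5 bears a formal positive charge, O8 bears a formal negative charge, and C1 carries two methoxymethyl arms. In partner B, C7 carries the methyl group and C6 is the terminal carbon. Two bonds form, C1-C7 and O8-C6, and a five-membered ring closes. C1-S5, drawn double, drops to a single bond. C7-C6 is drawn triple on the left and double on the right.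

Now back to the forecaster. The forecaster argued that C7 would bring its methyl group up against the two arms on C1. It expected C1-C7 to be the longer of the two forming bonds at the saddle point and O8-C6 the shorter. For the height of the climb, the forecaster thought that an alkyne would pay more than an alkene to bend. It reasoned that a sulfine should be only a moderately reactive dipole and that the arms on C1 would add further cost. It expected the translational and rotational entropy lost in bringing two molecules together to come on top of the electronic barrier. The forecaster judged that the new bonds would still be long and the alkyne only partly bent. It thought that ring closure would be advanced on the oxygen side, and it concluded that the transition state would be central.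

Now let us see what the calculation gives, beginning with geometry. The optimised saddle point has C1-C7 at 2.29 Å at the transition state. The forecast of 2.40 Å for C1-C7 came out 0.11 Å too long, which counts as a hit. On the oxygen side stands O8-C6 at 2.09 Å. The forecast of 2.10 Å for O8-C6 came out 0.01 Å too long, which counts as a hit. Both bonds come to rest at C1-C7 at 1.53 Å at the product end of the path and O8-C6 at 1.35 Å.

How far have the bonds come? For that question we need bond orders. The bond orders are of Wiberg's kind, in the IAO basis and the charges are IAO charges, at B3LYP-D3(BJ)/def2-SVP. The computed structure has C1-C7 with a bond order of 0.31 at the transition state and O8-C6 with a bond order of 0.33. C1-C7 has covered 32% of the way to its product bond order, and O8-C6 has covered 29% of the way to its product bond order. The two forming bonds have made 30% of their change in bond order on average. Next come C1-S5 with a bond order of 1.30, C7-C6 with a bond order of 2.47 and S5-O8 with a bond order of 1.13. The blind forecast that the transition state would be central does not hold: this is an early transition state. At the transition state, C1-C7 and O8-C6 are about equally far along, and along the path the bonds change in one stage.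

Which pair of frontier orbitals should we look at? The gap from the HOMO of partner B to the LUMO of partner A at B3LYP-D3(BJ)/def2-SVP, 5.2 eV, is smaller than the gap from the HOMO of partner A to the LUMO of partner B at B3LYP-D3(BJ)/def2-SVP, 8.0 eV. Charge moves between the two molecules as well: partner A has taken up 0.03 e of charge at the transition state, and partner B has given up 0.03 e of charge at the transition state.

Now for the energies. The level is ωB97M-V/def2-TZVP//B3LYP-D3(BJ)/def2-SVP in the gas phase and the energies are given in free energy (low modes after Grimme, 1 M), unless something else is named; a barrier is counted from the separated molecules. For the step as drawn there is a reaction energy in free energy (low modes after Grimme, 1 M) between the separate, relaxed molecules of the two sides at ωB97M-V/def2-TZVP//B3LYP-D3(BJ)/def2-SVP in the gas phase that comes to -36.2 kcal/mol. It helps to split the climb into its parts: the 13.2 kcal/mol of electronic energy to distort partner A, the 11.3 kcal/mol of electronic energy to distort partner B and the electronic interaction energy of -11.9 kcal/mol between them add up to the barrier of 12.6 kcal/mol in electronic energy above the separated molecules at B3LYP-D3(BJ)/def2-SVP in the gas phase. The electronic distortion energy of partner B at B3LYP-D3(BJ)/def2-SVP in the gas phase, 11.3 kcal/mol, is smaller than that of partner A, 13.2 kcal/mol.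

What does a continuum medium do to that electronic barrier? Going from the gas phase to the SMD (solvation model based on density) continuum model of acetonitrile at B3LYP-D3(BJ)/def2-SVP, in electronic energy, raises the barrier, counted from the separated molecules, by 3.0 kcal/mol. Going from the gas phase to the SMD (solvation model based on density) continuum model of toluene at B3LYP-D3(BJ)/def2-SVP, in electronic energy, raises the barrier, counted from the separated molecules, by 2.2 kcal/mol.

Finally, here is the number you asked about. On the geometries optimised at B3LYP-D3(BJ)/def2-SVP, the saddle point's and those of the minima on both sides, the barrier in free energy (low modes after Grimme, 1 M) above the separated molecules in the gas phase comes to 24.8 kcal/mol at B3LYP-D3(BJ)/def2-SVP, 24.4 kcal/mol at B3LYP-D3(BJ)/6-31G(d), 24.5 kcal/mol at PBE0-D3(BJ)/def2-SVP, 38.4 kcal/mol at ωB97X-D/def2-TZVP and 35.7 kcal/mol at ωB97M-V/def2-TZVP. The blind forecast of 29.0 kcal/mol for the barrier in free energy (low modes after Grimme, 1 M) above the separated molecules at ωB97M-V/def2-TZVP//B3LYP-D3(BJ)/def2-SVP in the gas phase came out 6.7 kcal/mol too low.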